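`CC(=O)[N-:4]/[N+:3](C)=[N:5]/C.C/[CH:2]=[CH:6]\C>>CC(=O)[N:4]1[N:3](C)[N:5](C)[C@@H:2](C)[C@H:6]1C`

`COC(=O)[N-:4]/[N+:3](C)=[N:5]/C.C/[CH:2]=[CH:6]\C>>COC(=O)[N:4]1[N:3](C)[N:5](C)[C@H:2](C)[C@@H:6]1C`

The pair shown is made of two reactions of a single class: from left to right as drawn, a 1,3-dipolar cycloaddition of an azimine to an alkene each time.

Same in the acetyl member and the methoxycarbonyl member: the left-hand side holds the alkene, with a methyl on each of C2 and C6, and a separate molecule built on the three-nitrogen chain N4, N3, N5. In that chain N3 and N5 each carry a methyl, N3 has the formal plus charge and N4 the formal minus charge. The right-hand side is one neutral molecule, a five-membered ring of N4, N3, N5, C2 and C6.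

New on the right in both reactions: the two bonds N5-C2 and N4-C6. Gone are two double bonds: N5-N3 drops to a single bond, and C2-C6 drops to a single bond.

The one changed group is the one on N4: acetyl in the acetyl member, methoxycarbonyl in the methoxycarbonyl member. N4 gains a new bond, so the group sits directly on an atom whose bonds change, on the left and on the right alike. Its carbonyl carbon is bonded to N4 in both members. The actual swap is on that carbonyl carbon, methyl in one group and methoxy in the other, two bonds away from N4.

What is compared throughout is the reaction energy at B3LYP-D3(BJ)/def2-SVP in the gas phase; right-hand side less left-hand side, taken between the separate, relaxed molecules of the two sides: that is either member's reaction energy; the four numbers rest on the structures optimised at B3LYP-D3(BJ)/def2-SVP, on which the harmonic frequencies are computed at the same level; which member has the lower, that is the more negative, reaction energy is said only for differences above 1.0 kcal/mol; each free energy is that of ideal gases at 1 atm and 298.15 K; two molecules end as one in both reactions: translation and rotation are given up for vibration, a loss of entropy that the free energy counts and the electronic energy does not.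

For the reaction energy in electronic energy the calculation returns -48.6 kcal/mol for the acetyl member and -40.7 kcal/mol for the methoxycarbonyl member: a difference of 7.9 kcal/mol, and the acetyl member lies lower.

Taken in free energy, the reaction energy is -29.2 kcal/mol in the acetyl member's case and -21.4 kcal/mol in the methoxycarbonyl member's: a difference of 7.8 kcal/mol, and the acetyl member lies lower.

Subtracting the acetyl member's reaction energy from the methoxycarbonyl member's gives the energy of a formal exchange: the methoxycarbonyl member's reaction forwards, the acetyl member's backwards.

The step from electronic energy to free energy changes the reaction energy of the acetyl member by +19.4 kcal/mol and that of the methoxycarbonyl member by +19.3 kcal/mol; that takes the difference from +7.9 kcal/mol to +7.8 kcal/mol: a change of 0.1 kcal/mol.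

For 289 pairs from 214 reactions of the class, signs aside, the median is 19.2 kcal/mol for a reaction energy's shift and 0.6 kcal/mol for a difference's change, and 1.0 kcal/mol bounds the change in eight pairs out of ten; a lower member is named in electronic energy in 224 pairs; in free energy that member stays lower in 208, gives way in none, and the call is too close in 16; this pair is part of that count.

For a pair of the class that was not counted, the difference in free energy can be put equal to the one in electronic energy, a rule that is off by 1.0 kcal/mol or less eight times out of ten; the lower member stays the lower in 208 of 224 pairs that can be ranked; single reaction energies are shifted at least twice as much, 19.2 kcal/mol against 0.6 kcal/mol in the median; agreement between the two settings is counted; the accuracy of the harmonic treatment is a separate matter.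

In this pair the difference changes by 0.1 kcal/mol, within the rule's 1.0 kcal/mol; the acetyl member stays the lower member, in electronic energy and in free energy.

How often such an estimate holds was counted on some computed cases of the class; for further cases it may hold less often.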